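The ring in which the bonds change has five atoms, three from the azide and two from the alkene, and the labels of the reaction mark them: `C=C[N:7]=[N+:2]=[N-:9].C/[CH:1]=[CH:8]\OC(F)(F)F>>C=C[N:7]1[N:2]=[N:9][C@@H:8](OC(F)(F)F)[C@H:1]1C`. N7, N2 and N9 form the azide chain, with N2 in the middle and the vinyl group on N7. C1 and C8 are the two alkene carbons: C1 bears the methyl group, C8 the trifluoromethoxy group. Two bonds form, N7-C1 and N9-C8, so each end of the azide is joined to one alkene carbon. C1-C8 drops to a single bond, and N7-N2 drops to a single bond too. The result is the five-membered ring of `C=C[N:7]1[N:2]=[N:9][C@@H:8](OC(F)(F)F)[C@H:1]1C`, with N2 and N9 joined by a double bond and the vinyl group still on N7.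

The step drawn here, read from left to right, is a 1,3-dipolar cycloaddition of an azide to an alkene.

How high does the saddle point between these structures stand? And what does that height mean once a kind of energy, a zero and a level have been picked? One saddle point carries several barriers, all of them correct, and each has to be named with its conventions. Unless the sentence names something else, read every energy as electronic energy at ωB97M-V/def2-TZVP on geometries from B3LYP-D3(BJ)/def2-SVP in the gas phase and every barrier as measured from the separated molecules. Counted this way, the calculation places the saddle point at a barrier of 23.0 kcal/mol above the separated molecules, in electronic energy at ωB97M-V/def2-TZVP//B3LYP-D3(BJ)/def2-SVP in the gas phase.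

What happens when the bare electronic energy gives way to other kinds of energy? The first stop is a barrier of 23.8 kcal/mol above the separated molecules, in electronic energy with zero-point energy at ωB97M-V/def2-TZVP//B3LYP-D3(BJ)/def2-SVP in the gas phase. The next stop is a barrier of 23.3 kcal/mol above the separated molecules, in enthalpy at ωB97M-V/def2-TZVP//B3LYP-D3(BJ)/def2-SVP in the gas phase. The free energy of activation is the difference in Gibbs energy between the transition state and the separated reactants in their standard state, the quantity that enters the rate constant in transition-state theory. The calculation arrives at a barrier of 36.1 kcal/mol above the separated molecules, in free energy (harmonic, 1 atm) at ωB97M-V/def2-TZVP//B3LYP-D3(BJ)/def2-SVP in the gas phase. Next in line stands the treatment of the low modes, with a barrier of 37.2 kcal/mol above the separated molecules, in free energy (low modes after Grimme, 1 atm) at ωB97M-V/def2-TZVP//B3LYP-D3(BJ)/def2-SVP in the gas phase. The standard state is the remaining choice, and it leads to a barrier of 34.2 kcal/mol above the separated molecules, in free energy (harmonic, 1 M) at ωB97M-V/def2-TZVP//B3LYP-D3(BJ)/def2-SVP in the gas phase and to a barrier of 35.3 kcal/mol above the separated molecules, in free energy (low modes after Grimme, 1 M) at ωB97M-V/def2-TZVP//B3LYP-D3(BJ)/def2-SVP in the gas phase.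

What of the level? The geometries stay fixed while the method for the energy is exchanged. With the saddle point and the minima on both sides kept as optimised at B3LYP-D3(BJ)/def2-SVP, the barrier in electronic energy above the separated molecules in the gas phase comes to 16.5 kcal/mol at B3LYP-D3(BJ)/def2-SVP, 15.0 kcal/mol at B3LYP-D3(BJ)/6-31G(d), 21.0 kcal/mol at ωB97X-D/def2-SVP and 23.0 kcal/mol at ωB97M-V/def2-TZVP. Seen from the level of the geometries, going from B3LYP-D3(BJ)/def2-SVP to B3LYP-D3(BJ)/6-31G(d)//B3LYP-D3(BJ)/def2-SVP, in electronic energy in the gas phase, lowers the barrier, counted from the separated molecules, by 1.5 kcal/mol. On the same reference, going from B3LYP-D3(BJ)/def2-SVP to ωB97X-D/def2-SVP//B3LYP-D3(BJ)/def2-SVP, in electronic energy in the gas phase, raises the barrier, counted from the separated molecules, by 4.5 kcal/mol.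

The step ends with a -25.4 kcal/mol reaction energy between the minima at the two ends of the path, in electronic energy at ωB97M-V/def2-TZVP//B3LYP-D3(BJ)/def2-SVP in the gas phase. The path also shows a -20.6 kcal/mol reaction energy between the minima at the two ends of the path, in electronic energy at B3LYP-D3(BJ)/def2-SVP in the gas phase.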